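Look with me at the bonds that have to be made and broken in `[CH2:1]=[N+:3]=[N-:8].CS(=O)(=O)/[CH:6]=[CH:7]/C>>CS(=O)(=O)[C@@H:6]1[N:8]=[N:3][CH2:1][C@H:7]1C`. The step drawn here, read from left to right, is a 1,3-dipolar cycloaddition of a diazo compound to an alkene. What are the two molecules? One is diazomethane. In it, C1 is a methylene carbon with two hydrogens and a double bond to N3; N3 carries the formal positive charge and is joined to N8, the end nitrogen, which carries the formal negative charge. The other is an alkene with two different ends. C6 bears one hydrogen and a methylsulfonyl group, attached through sulfur, while C7 bears one hydrogen and a methyl group. These two groups are drawn on opposite sides of the double bond. Which atoms meet? You pair C1 with C7 and N8 with C6, so C1-C7 forms and N8-C6 forms: those are the two new bonds. What gives way on the drawing? C1-N3 drops to a single bond, and C7-C6 drops to a single bond. And the nitrogen pair? N3-N8 is drawn as a double bond on both sides of the arrow, so the structures alone show you no change there. Nothing breaks outright: every atom keeps the neighbours it had. At the saddle point the reacting atoms C1, N3, N8, C6 and C7 form a ring of five atoms. The product is a neutral five-membered ring with a nitrogen-nitrogen double bond and no formal charges. C6 now bears N8 beside its methylsulfonyl group, C7 now bears C1 beside its methyl group, and each of these two carbons is a stereocentre as drawn.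

Barriers from the separated molecules, in electronic energy, in the gas phase, on geometries optimised at B3LYP-D3(BJ)/def2-SVP. From M06-2X/def2-TZVP to ωB97M-V/def2-TZVP this step's barrier goes from 13.4 kcal/mol to 12.6 kcal/mol: by -0.8 kcal/mol. Its class, 633 steps computed alike, has a median of -1.5 kcal/mol for that change, with eight of ten from -2.0 kcal/mol to -0.9 kcal/mol: this step lies over the upper end of that span. What to allow for on a next step of this class computed alike: 0.6 kcal/mol around the barrier at M06-2X/def2-TZVP with the class's median added, as in eight of ten or more of these steps. This step's own sum, 11.9 kcal/mol, misses its barrier at ωB97M-V/def2-TZVP by 0.7 kcal/mol: more than the allowance.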